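`c1c2[c:6]([nH]c(N)n2)[c:2]([n:7]c1)-[c:4]1[cH:1]ccc2ccc[cH:5][c:3]12`

A naphthalene ring and a pyridine ring meet at the bond C4-C2 in `c1c2[c:6]([nH]c(N)n2)[c:2]([n:7]c1)-[c:4]1[cH:1]ccc2ccc[cH:5][c:3]12` (compound P), and the pyridine ring is fused to an imidazole that carries an amino group. Around C4-C2 of compound P, C3 belongs to a fused ring, C1 bears a hydrogen, C6 belongs to a fused ring and N7 is bare. The imidazole keeps a hydrogen on the ring nitrogen bonded to C6. A naphthalene ring is also present in `C[C@@H](C(=O)Nc1c(cc(C(=O)N)cc1)Cl)[S:10][c:8]1nc2[c:11](nc(nc2)Cl)[n:13]1-[c:14]1[cH:9]ccc2[c:15]1cccc2` (compound Q), where C14 is bonded to N13 of an imidazole fused to a pyrimidine ring that carries a chlorine. Next to the axis of compound Q, C11 belongs to a fused ring, C8 bears a sulfur substituent, C9 bears a hydrogen and C15 belongs to a fused ring. From S10 a chain runs to a carbon with a methyl group, then through a carbonyl and an amide nitrogen to a benzene ring with a chlorine and a primary amide. In `[cH:20]1[c:18](-[n:23]2[n:21]cc3[c:17]2[n:22]cnc3N/N=C/c2ccc(F)cc2)[c:16]2nc[nH]c2cc1` (compound R), C18 belongs to the benzene ring of a benzimidazole and N23 to a pyrazole fused to a pyrimidine ring. Of the four atoms beside the axis of compound R, C16 belongs to a fused ring, C20 bears a hydrogen, C17 belongs to a fused ring and N21 is bare. The pyrimidine ring carries a hydrazone that ends in a fluorophenyl group. Each shows a rotation around the bond linking two aromatic rings, by way of the flat form. With fused rings beside every axis, how do the barriers rank? The origin of energies and coordinates is OrbMol v2 (a neural network potential). In compound P, the second ring of the naphthalene lies on the side of C3, and H5 sits on the carbon bonded to C3. Going through the plane brings C3 of compound P past N7 and C1 past C6. The twist of one ring against the other of compound P moves from about 55° through 4° at the transition state to about 55°. On the edge where C3 of compound P faces N7, the closest contact at the transition state is H5···N7 at 2.07 Å. In compound Q, the second ring of the naphthalene lies on the side of C15, while H9 sits on C9 and S10 is bonded to C8. At the transition state C8 of compound Q faces C9 and C11 faces C15. The twist about N13-C14 of compound Q reads 5° at the transition state, against about 85° at the start and about 80° at the end. Where C8 of compound Q passes C9, S10···H9 closes to 2.16 Å at the transition state. In compound R, N22 is a pyrimidine nitrogen bonded to C17, and H20 sits on C20. Going through the plane brings C17 of compound R past C20 and N21 past C16. The twist of one ring against the other of compound R goes from about 50° at the start to 0° at the saddle point and to about 50° at the end. The potential approximates ωB97M-V with def2-TZVPD. On the edge where C17 of compound R faces C20, the closest contact at the transition state is N22···H20 at 2.18 Å. Barriers count from the first minimum, in gas-phase electronic energy. The computation returns a 2.7 kcal/mol barrier for compound R and a climb of 9.3 kcal/mol to the saddle point for compound P. The remaining case carries a barrier of 30.1 kcal/mol for compound Q. A single starting conformer stands behind each barrier. The end of compound P lies at 0.0 kcal/mol against the start, which counts as level. These molecules differ in more than the groups beside the axis. The step of compound Q ends 2.8 kcal/mol above its start. One transition state was found for each molecule, and more may exist. End minus start of compound R is 0.0 kcal/mol, too little to call one the lower. Ranked by rising barrier: compound R, compound P, compound Q.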